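`CO[Si](OC)(OC)[C@H:4]([CH:9]=[CH2:2])[O:3][C:7]#[N:8]`

A trimethoxysilyl group, a vinyl group and a cyanate oxygen all sit on one carbon, C4, in the step drawn as `CO[Si](OC)(OC)[C@H:4]([CH:9]=[CH2:2])[O:3][C:7]#[N:8]>>CO[Si](OC)(OC)/[CH:4]=[CH:9]/[CH2:2][N:8]=[C:7]=[O:3]`. As drawn, from left to right, this step is a [3,3]-sigmatropic rearrangement of an allylic cyanate or thiocyanate to an isocyanate or isothiocyanate.

What does each reacting atom carry in the reactant? C4 is a stereocentre and bears one hydrogen, the silicon atom, O3 and C9. The silicon atom bears the three methoxy groups, and none of its bonds is among those that change. C9 bears one hydrogen and is doubly bonded to C2, a methylene end. O3 links C4 to C7, and C7 is triply bonded to N8, the terminal atom of the cyano group. Neither structure carries a formal charge, and the two are isomers.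

Which bonds break and which form? One of each: O3-C4 breaks, and N8-C2 forms. The new bond joins the nitrogen end of the cyano group to the methylene end of the vinyl group.

Which bonds change their order? Four do, in the same step. C7-O3 rises to a double bond, and C4-C9 rises to a double bond. N8-C7 goes from a triple to a double bond, and C9-C2 drops to a single bond.

What do the reacting atoms form at the saddle point? They form a ring of six atoms: C2, C9, C4, O3, C7 and N8.

What is new in the product, `CO[Si](/[CH:4]=[CH:9]/[CH2:2][N:8]=[C:7]=[O:3])(OC)OC`? C2 now bears an isocyanate group through N8. The new carbon-carbon double bond lies between C4 and C9, is drawn trans, and has the silyl group on C4, where the stereocentre is gone.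

On geometries from B3LYP-D3(BJ)/def2-SVP throughout: electronic energies in the gas phase, with barriers from the reactant at its lowest located minimum. 11.9 kcal/mol at B3LYP-D3(BJ)/def2-SVP, 9.6 kcal/mol at B3LYP-D3(BJ)/def2-TZVP: this step's barrier moves by -2.3 kcal/mol between the two. Over 165 steps of the class, computed alike, that change has a median of -2.1 kcal/mol; its middle eight tenths run from -2.6 kcal/mol to -0.8 kcal/mol: this step lies inside that span. For a next step of this class computed alike: add the class's median to the barrier at B3LYP-D3(BJ)/def2-SVP and allow for 1.3 kcal/mol: so near the sum came to the barrier at B3LYP-D3(BJ)/def2-TZVP in eight of ten or more of these steps. For this step the sum is 9.8 kcal/mol and the barrier at B3LYP-D3(BJ)/def2-TZVP 9.6 kcal/mol: 0.2 kcal/mol apart, within the allowance.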